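`C[CH2:5][C:4](=O)[NH:2][CH3:8]`

A: Begin with the ring in which the bonds change. At the saddle point the reacting atoms form a ring of six: H5, C5, C4, N2, C8 and H8.
B: Which molecule supplies them?
A: The amide `C[CH2:5][C:4](=O)[NH:2][CH3:8]`. C5 is the carbon next to the carbonyl carbon C4, and it carries H5. On the other side of C4 stands N2, which bears the methyl carbon C8 with H8.
B: And what leaves?
A: Dihydrogen, `[H][H]`. C5-H5 breaks, C8-H8 breaks, and H5-H8 forms. As drawn, C5-C4 rises to a double bond, and the bond from C4 to the oxygen drops to a single bond.
B: What remains of the amide?
A: The product `[CH2+:8][NH:2][C:4]([O-])=[CH:5]C`, drawn with a negative charge on the oxygen and a positive charge on C8. The whole step is `C[CH2:5][C:4](=O)[NH:2][CH3:8]>>C[CH:5]=[C:4]([O-])[NH:2][CH2+:8].[H][H]`.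
B: Where were the geometries found?
A: The saddle point and the minima on both sides were optimised at B3LYP-D3(BJ)/def2-SVP. Every other level is a single point on those geometries.
B: Then my questions are these. How high is the barrier? By how much does it move when the level changes? Which way does each change go?
A: A convention comes before any energy: what follows is electronic energy at B3LYP-D3(BJ)/def2-SVP in the gas phase wherever nothing else is named, with each barrier counted from the minimum at the reactant end of the path.
B: Start with the shifts. What does leaving out the dispersion correction do?
A: In the calculation, set against B3LYP-D3(BJ)/def2-SVP, B3LYP/def2-SVP//B3LYP-D3(BJ)/def2-SVP raises the barrier, counted from the minimum at the reactant end of the path, by 2.6 kcal/mol, both in electronic energy in the gas phase.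
B: Next the two levels with the other basis set. What of the one with the Minnesota name?
A: There, set against B3LYP-D3(BJ)/def2-SVP, M06-2X/def2-TZVP//B3LYP-D3(BJ)/def2-SVP raises the barrier, counted from the minimum at the reactant end of the path, by 6.9 kcal/mol, both in electronic energy in the gas phase.
B: And the remaining level?
A: For that one, set against B3LYP-D3(BJ)/def2-SVP, ωB97M-V/def2-TZVP//B3LYP-D3(BJ)/def2-SVP raises the barrier, counted from the minimum at the reactant end of the path, by 7.3 kcal/mol, both in electronic energy in the gas phase.
B: Now the barriers themselves, in the same order of levels.
A: The calculation finds that with the saddle point and the minima on both sides kept as optimised at B3LYP-D3(BJ)/def2-SVP, the barrier in electronic energy above the minimum at the reactant end of the path in the gas phase comes to 90.5 kcal/mol at B3LYP-D3(BJ)/def2-SVP, 93.1 kcal/mol at B3LYP/def2-SVP, 97.3 kcal/mol at M06-2X/def2-TZVP and 97.7 kcal/mol at ωB97M-V/def2-TZVP.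
B: The reaction energies deserve their own turn. What separates the two ends of the path at the level of the geometries?
A: The calculation gives a 72.7 kcal/mol reaction energy in electronic energy between the minima at the two ends of the path at B3LYP-D3(BJ)/def2-SVP in the gas phase.
B: With the dispersion correction left out?
A: It gives a 72.6 kcal/mol reaction energy in electronic energy between the minima at the two ends of the path at B3LYP/def2-SVP//B3LYP-D3(BJ)/def2-SVP in the gas phase.
B: And the two remaining levels, one at a time?
A: The calculation gives a 74.5 kcal/mol reaction energy in electronic energy between the minima at the two ends of the path at M06-2X/def2-TZVP//B3LYP-D3(BJ)/def2-SVP in the gas phase.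
B: The other?
A: It gives a 77.0 kcal/mol reaction energy in electronic energy between the minima at the two ends of the path at ωB97M-V/def2-TZVP//B3LYP-D3(BJ)/def2-SVP in the gas phase.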